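Question: for the step `Cl[C:7]#[N+:8][O-:5].COc1ccc(C[C:4]#[CH:6])cc1>>COc1ccc(C[c:4]2[c:7](Cl)[n:8][o:5][cH:6]2)cc1`, which bonds have to be made and broken between the labelled atoms, and what stands at those atoms?

As drawn, from left to right, this step is a 1,3-dipolar cycloaddition of a nitrile oxide to an alkyne.

The bonds to be made are C7-C4 and O5-C6, and the drawing marks no bond of either molecule as broken outright. The nitrile oxide `Cl[C:7]#[N+:8][O-:5]` has C7 triple-bonded to N8 and single-bonded to a chlorine atom; N8 carries the formal positive charge, and O5, bonded to N8, carries the formal negative charge. The alkyne `COc1ccc(C[C:4]#[CH:6])cc1` has its triple bond between C4 and C6. C6 is the terminal carbon and bears one hydrogen. C4 bears a methylene group, and that methylene group links it to a benzene ring with a methoxy group in the para position.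

The new bonds pair the carbon end of the nitrile oxide with the methylene-bearing carbon of the alkyne, and the oxygen end with the hydrogen-bearing carbon. The product `COc1ccc(C[c:4]2[c:7](Cl)[n:8][o:5][cH:6]2)cc1` is an isoxazole, a neutral ring of five atoms with no formal charges on N8 or O5. In a Kekulé drawing of this ring, C7-N8 and C4-C6 are double bonds, each of them triple in the reactants. The chlorine-bearing C7 stands next to the methylene-bearing C4.

The level is B3LYP-D3(BJ)/def2-SVP throughout, and the kind of energy is electronic; the zero of every barrier is the separated molecules; nothing was optimised in a solvent model: the gas-phase geometries are kept, and the energy in such a model is computed on them as they are. This step's barrier is 5.0 kcal/mol in the gas phase and 6.4 kcal/mol in a conductor-like polarizable continuum model of toluene: the change of medium shifts the barrier by +1.4 kcal/mol. Looking at all 285 counted steps of this class, eight of ten shifts lie from +0.6 kcal/mol to +1.6 kcal/mol, around a median of +1.1 kcal/mol; this step, itself counted, lies within that span. With a further step of the class in view, add 1.1 kcal/mol to its barrier in the gas phase to estimate the one in the conductor-like model of toluene, plus or minus 0.5 kcal/mol (so far does the span reach from its median); the margin is as wide as the shift scatters in the class and says nothing of a model's accuracy. On the present step 5.0 kcal/mol plus 1.1 kcal/mol comes out at 6.1 kcal/mol; computed in the conductor-like model of toluene, the barrier is 6.4 kcal/mol; the gap, 0.3 kcal/mol, lies inside the margin; the barrier in the gas phase, left as it is, lies 1.4 kcal/mol from the value computed in the conductor-like model of toluene.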